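`c1csc([C:4]#[CH:2])c1.C[B:5](C)[Cl:3]`

Bonds to settle: C4-B5 and C2-Cl3 have to be made and B5-Cl3 has to be broken in `c1csc([C:4]#[CH:2])c1.C[B:5](C)[Cl:3]>>C[B:5](C)/[C:4](c1cccs1)=[CH:2]\[Cl:3]`. The step drawn here, read from left to right, is a haloboration of an alkyne, boron and the halogen adding to one side over four centres.

The alkyne partner is `[CH:2]#[C:4]c1cccs1`, a five-membered thiophene ring of four carbons and one sulfur, with an ethynyl group on a ring carbon next to the sulfur. C4 is the internal alkyne carbon, the one bonded to that ring, and C2 is the terminal alkyne carbon, which bears one hydrogen. C4-C2 is drawn as a triple bond here. The other molecule, `C[B:5](C)[Cl:3]`, is chlorodimethylborane: B5 bears two methyl groups and Cl3, three substituents in all. In the product, `C[B:5](C)/[C:4](=[CH:2]\[Cl:3])c1cccs1`, C4 bears the dimethylboryl group beside the thienyl ring, and C2 bears Cl3 beside its hydrogen. C4-C2 is drawn there as a double bond, with B5 and Cl3 cis across it.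

Gas phase, electronic energies, barriers from the separated molecules; the geometries come from B3LYP-D3(BJ)/def2-SVP. This step's barrier is 17.4 kcal/mol at B3LYP-D3(BJ)/def2-SVP and 21.1 kcal/mol at B3LYP-D3(BJ)/def2-TZVP: it moves by +3.7 kcal/mol. Computed alike, 87 steps of its class show a median move of +4.1 kcal/mol; between +2.8 kcal/mol and +5.2 kcal/mol fall eight of ten moves: this step lies inside that span. For a next step of this class computed alike, add the class's median to its barrier at B3LYP-D3(BJ)/def2-SVP and allow 1.3 kcal/mol either way for the barrier at B3LYP-D3(BJ)/def2-TZVP: eight of ten or more of the steps counted came within the allowance. Taken as it is, this step's barrier at B3LYP-D3(BJ)/def2-SVP misses the one at B3LYP-D3(BJ)/def2-TZVP by 3.7 kcal/mol; the sum with the median is 21.5 kcal/mol, 0.4 kcal/mol the distance left: within the allowance. This step is itself among the 87 steps counted.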